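Before trusting any number, look at what is drawn: `C([CH:8]=[CH2:4])Oc1[c:5]cc(cc1Cl)[C@@H]1OC[C@]2(CO)CC=C(C)[C@H]1C2>>C1[C@@]2(C[C@H](C(=C1)C)[C@@H](OC2)c1cc(Cl)c2OC[CH:8][CH2:4][c:5]2c1)CO`. C5 is a carbon of the benzene ring and is drawn with an unpaired electron. One ring neighbour of C5 bears an oxygen, and that oxygen carries a methylene group joined to C8, which is double-bonded to the terminal C4. A chlorine sits on the ring carbon at the other side of the oxygen-bearing carbon. The bicyclic ether stands opposite the oxygen-bearing carbon and holds none of the labelled atoms. In kind, the step is a closure of a six-membered ring by an aryl radical onto an allyl group. C4-C5 forms, C4-C8 becomes a single bond, and the product has its unpaired electron on C8. No bond is drawn as breaking.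

What has to be known? How close do C4 and C5 come at the saddle point? Does the alkene show any change there, or only in the product? How much energy does the step demand, and where does it finish? The structures alone settle none of this.

Take the forming bond: the calculation places C4-C5 at 2.32 Å in the transition structure, against C4-C5 at 1.51 Å in the path's last minimum. The alkene carbons show a C4-C8 distance of 1.32 Å at the reactant end of the path, C4-C8 at 1.34 Å in the transition structure and C4-C8 at 1.48 Å in the path's last minimum.

Now for the energies: the zero is the minimum on the reactant side, with gas-phase electronic energy. Both energies and geometries are those of a neural network potential named OrbMol v2. How high is the saddle point? The step has a 7.7 kcal/mol barrier. And where does the step finish? The computed answer is a reaction energy of -38.3 kcal/mol, between the path's two minima. A single starting conformer lies behind the barrier. The potential was built to copy ωB97M-V with def2-TZVPD.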